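`C[S:6][O:8][CH2:1][C:4]#[C:5]c1c(F)c(F)c(F)c(F)c1F`

A methyl group sits on S6 and a pentafluorophenyl ring sits on C5 in the reaction as drawn, `C[S:6][O:8][CH2:1][C:4]#[C:5]c1c(F)c(F)c(F)c(F)c1F>>C[S@@:6](=[O:8])[C:5](c1c(F)c(F)c(F)c(F)c1F)=[C:4]=[CH2:1]`. The step drawn here, read from left to right, is a [2,3]-sigmatropic rearrangement of a propargylic sulfenate to an allenyl sulfoxide.

In the reactant, S6 is a divalent sulfur with two single bonds, one to its methyl group and one to O8. O8 links S6 to C1, a methylene carbon that bears two hydrogens and no other substituent. C1 is joined to C4, and C4 is joined to C5 by a triple bond, so the chain of reacting atoms runs from S6 through O8, C1 and C4 to C5. C4 bears no group of its own. The benzene ring on C5 has six carbons, and each of the five not attached to C5 carries a fluorine atom, so both ring positions flanking the point of attachment bear fluorine. The methyl group and the fluorinated ring stand at the two ends of the chain.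

One bond forms, C5-S6, and one breaks, C1-O8. C4-C1 rises to a double bond, O8-S6 rises to a double bond, and C5-C4, a triple bond in the reactant, is a double bond in the product. At the saddle point the reacting atoms form a ring of five atoms. In the product, C1 is a terminal methylene carbon of the new allene, C5 bears the fluorinated ring and sulfur, and S6, drawn with one configuration, bears its methyl group, O8 and C5.

Geometries from B3LYP-D3(BJ)/def2-SVP; on them electronic energies in the gas phase, barriers from the reactant at its lowest located minimum. This step's barrier is 22.6 kcal/mol at B3LYP-D3(BJ)/def2-SVP and 17.7 kcal/mol at B3LYP-D3(BJ)/def2-TZVP: it moves by -4.9 kcal/mol. The class's own record, 42 steps computed alike: a median move of -5.3 kcal/mol, eight of ten from -6.0 kcal/mol to -4.3 kcal/mol: this step lies inside that span. The barrier at B3LYP-D3(BJ)/def2-SVP with the class's median added came within 1.0 kcal/mol of the barrier at B3LYP-D3(BJ)/def2-TZVP in eight of ten or more of these steps: allow for as much on a next step of the class. This step's own sum, 17.3 kcal/mol, misses its barrier at B3LYP-D3(BJ)/def2-TZVP by 0.4 kcal/mol: within the allowance; with nothing added the two barriers lie 4.9 kcal/mol apart; this step is one of the 42 steps counted.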